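What happens to the barrier of this azide and alkyne cycloaddition if the 4-fluorophenyl group on the azide is exchanged for a methylsulfonyl group?

Let us begin with the drawing and see where that group sits. The 4-fluorophenyl member runs as `Fc1ccc([N:8]=[N+:4]=[N-:2])cc1.CCC[C:7]#[C:5]C>>CCC[c:7]1[n:2][n:4][n:8](-c2ccc(F)cc2)[c:5]1C`. The azide is the chain N8, N4, N2, and the aryl ring hangs on N8. The alkyne carbons are C5, which carries a methyl group, and C7, which carries a propyl group. Two bonds form: N8-C5 and N2-C7. In the methylsulfonyl member the azide is `CS(=O)(=O)[N:8]=[N+:4]=[N-:2]`, and the alkyne stays as it was. The sulfur of the new group stands directly on N8, and N8 is an atom that gains a bond. The one change therefore lies right at a reacting atom.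

What could one say from the structures alone? The forecaster reasoned that the filled pi orbital of the alkyne would meet the empty orbital of the azide. It thought that anything lowering that empty orbital should lower the barrier. The 4-fluorophenyl group was expected to act as a weak modulator. The methylsulfonyl group was expected to pull electron density out of the azide and lower its empty orbital. The forecaster thought the sulfonyl azide had no extended pi system to forfeit on bending, whereas the aryl azide would lose part of its conjugation. The forecaster expected the methylsulfonyl member to have the lower barrier. It also guessed how wide the gap between the two barriers would be.

What follows is electronic energy at ωB97M-V/def2-TZVP on geometries from B3LYP-D3(BJ)/def2-SVP in the gas phase, with each barrier counted from the complex of the two partners, wherever nothing else is named. The blind forecast that the methylsulfonyl member would have the lower barrier holds: the barrier in electronic energy above the complex of the two partners at ωB97M-V/def2-TZVP//B3LYP-D3(BJ)/def2-SVP in the gas phase for the 4-fluorophenyl member, 26.4 kcal/mol, is higher than that for the methylsulfonyl member, 24.8 kcal/mol. As for the width, the blind forecast of 3.0 kcal/mol for the gap by which the methylsulfonyl member would lie below the other, both barriers taken in electronic energy above the complex of the two partners at ωB97M-V/def2-TZVP//B3LYP-D3(BJ)/def2-SVP in the gas phase, came out 1.4 kcal/mol too large, which counts as a hit. Set side by side, the barrier in electronic energy above the complex of the two partners at ωB97M-V/def2-TZVP//B3LYP-D3(BJ)/def2-SVP in the gas phase of the 4-fluorophenyl member lies 1.6 kcal/mol above that of the methylsulfonyl member.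

Now to the transition states, where the reacting atoms form a ring of five atoms. The varied group stands on N8, and the bond to ask about is N8-C5, with N2-C7 as its partner across the ring. The optimised structures give N8-C5 at the transition state of the methylsulfonyl member, 2.31 Å, is longer than N2-C7, 2.11 Å; likewise, N8-C5 at the transition state of the 4-fluorophenyl member, 2.30 Å, is longer than N2-C7, 2.10 Å.

To judge how far the bonds have come, note that the bond orders are of Wiberg's kind, in the IAO basis, at B3LYP-D3(BJ)/def2-SVP. The two members are about the same in the N8-C5 distance, the N2-C7 distance, the mean share of their change in bond order that the two forming bonds have made and the synchronicity, all at the transition state. Placed on the path, the transition state is early in both members.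

Where does the step end? The reaction energy in electronic energy between the minima at the two ends of the path at ωB97M-V/def2-TZVP//B3LYP-D3(BJ)/def2-SVP in the gas phase for the methylsulfonyl member, -59.6 kcal/mol, is higher than that for the 4-fluorophenyl member, -64.8 kcal/mol.

For a last look at the barrier, the calculation sets a barrier of 22.7 kcal/mol in electronic energy above the complex of the two partners at B3LYP-D3(BJ)/def2-SVP in the gas phase for the methylsulfonyl member beside a barrier of 22.2 kcal/mol in electronic energy above the complex of the two partners at B3LYP-D3(BJ)/def2-SVP in the gas phase for the 4-fluorophenyl member.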